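`CC[c:7]1o[cH:9][cH:2][cH:1]1.C[N:8]=[O:4]>>CC[C@@:7]12O[C@@H:9]([CH:2]=[CH:1]1)[N:8](C)[O:4]2`

`CO[c:7]1o[cH:9][cH:2][cH:1]1.C[N:8]=[O:4]>>CO[C@@:7]12O[C@@H:9]([CH:2]=[CH:1]1)[N:8](C)[O:4]2`

As drawn, from left to right, either reaction is a hetero-Diels-Alder reaction of a diene with a heterodienophile.

What stays the same in the ethyl member and the methoxy member is the partner and the ring it meets. The partner is nitrosomethane, a methyl group on N8 with N8 double-bonded to O4. The other molecule is a furan: a five-membered ring of one oxygen and the four carbons C7, C1, C2 and C9, with that oxygen joined to C7 and to C9. Both reactions make the same two new bonds: C9-N8 forms and C7-O4 forms. No bond is drawn breaking outright. As drawn, C1-C7 drops to a single bond, C9-C2 drops to a single bond, N8-O4 drops to a single bond, and C2-C1 rises to a double bond. The one change between the two sits on C7: the ethyl member carries an ethyl group there, the methoxy member a methoxy group, joined through its oxygen. C7 is an atom that takes on a new bond, the one to O4. Each product is a bridged bicycle: a six-membered ring of C7, C1, C2, C9, N8 and O4, with the furan oxygen spanning C7 and C9 and the group on C7.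

Every barrier below is an electronic energy in the gas phase; the two barriers have the same kind of zero: the separated molecules; no lower barrier is named where the two lie within 1.0 kcal/mol; each structure is the one optimised at B3LYP-D3(BJ)/def2-SVP, whatever the level of its energy.

At B3LYP/def2-SVP, the ethyl member has a barrier of 20.6 kcal/mol and the methoxy member one of 15.7 kcal/mol: the methoxy member has the lower barrier, by 4.9 kcal/mol.

The ethyl member's barrier stands at 14.7 kcal/mol and the methoxy member's at 9.7 kcal/mol at B3LYP-D3(BJ)/def2-SVP: the methoxy member has the lower barrier, by 5.0 kcal/mol.

Between B3LYP/def2-SVP and B3LYP-D3(BJ)/def2-SVP the two barriers move by -5.9 kcal/mol (the ethyl member) and -6.0 kcal/mol (the methoxy member); the gap, the methoxy member's barrier less the ethyl member's, goes from -4.9 kcal/mol to -5.0 kcal/mol: a move of 0.1 kcal/mol.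

Across 509 counted pairs of 516 reactions in this class, the sizes of the moves have these medians: 7.2 kcal/mol for a barrier, 0.3 kcal/mol for a gap; for eight of ten gaps the move is 0.8 kcal/mol or less; where the gap is called at B3LYP/def2-SVP, in 349 pairs, the order holds at B3LYP-D3(BJ)/def2-SVP in 322, turns in 2 and is too close to call in 25; this pair is among those counted.

For a further pair of this class, the estimate of the gap at B3LYP-D3(BJ)/def2-SVP is the gap at B3LYP/def2-SVP, to within 0.8 kcal/mol in eight cases of ten; against a gap's 0.3 kcal/mol, a barrier's own median move is 7.2 kcal/mol: twice as much or more; the 0.8 kcal/mol comes from the spread of the gaps' moves and says nothing of the error of either level.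

Worked on this pair: a move of 0.1 kcal/mol, within the allowance of 0.8 kcal/mol; the order of the two holds, with the methoxy member the lower at B3LYP/def2-SVP as at B3LYP-D3(BJ)/def2-SVP.

How often such an estimate holds was counted on some computed cases of the class; for further cases it may hold less often.

The members are compared by their exo transition states, and the endo ones are left out.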